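The hydroxymethyl member is drawn as `OC[C:4]([CH2:8][O:7][CH:2]=[CH2:1])=[CH2:6]>>OC[C:4](=[CH2:8])[CH2:6][CH2:1][CH:2]=[O:7]`, and the 4-bromophenyl member as `Brc1ccc([C:4]([CH2:8][O:7][CH:2]=[CH2:1])=[CH2:6])cc1>>Brc1ccc([C:4](=[CH2:8])[CH2:6][CH2:1][CH:2]=[O:7])cc1`.

Taken from left to right as drawn, the one reaction is a Claisen-type [3,3]-sigmatropic rearrangement of an allyl vinyl or allyl aryl ether, sulfide or amine and so is the other.

The two structures differ in one place: C4 bears a hydroxymethyl group in the hydroxymethyl member and a 4-bromophenyl group in the 4-bromophenyl member. On the left-hand side of each reaction stands an ether. Its oxygen O7 is bonded to the methylene carbon C8 and to C2 of a vinyl unit whose terminal carbon is C1. C8 is bonded to C4, and C4 carries the terminal methylene C6 through a double bond. On the right-hand side stands an aldehyde with C2 as its carbonyl carbon and O7 as its oxygen, joined through C1 and C6 to C4, which carries C8 as its terminal methylene. The right-hand side has the new bond C1-C6, and the bond O7-C8 is gone. C2-O7 and C8-C4, single on the left, are double on the right; C1-C2 and C4-C6, double on the left, are single on the right. The changed group stands on C4 on both sides, an atom whose bonds to C6 and C8 change. In the 4-bromophenyl member the bromine stands on the ring carbon opposite the one bonded to C4.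

Gas phase and electronic energy are common to the four reaction energies; lower means more negative or less positive, and a lower member is named only where the two differ by more than 1.0 kcal/mol; reactants and products keep the structures optimised at B3LYP-D3(BJ)/def2-SVP, at whichever level their energy is computed; one definition serves both members: right-hand side less left-hand side, taken between the reactant and the product, each at its lowest located minimum.

At B3LYP-D3(BJ)/def2-SVP the reaction energy of the hydroxymethyl member is -20.1 kcal/mol and that of the 4-bromophenyl member -17.6 kcal/mol: a difference of 2.5 kcal/mol, and the hydroxymethyl member lies lower.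

For the reaction energy at ωB97M-V/def2-TZVP the calculation returns -19.1 kcal/mol for the hydroxymethyl member and -18.5 kcal/mol for the 4-bromophenyl member: a difference of 0.6 kcal/mol, too close to call.

The 4-bromophenyl member's reaction energy less the hydroxymethyl member's equals the energy of an exchange on paper, in which the 4-bromophenyl member's reaction runs forwards and the hydroxymethyl member's backwards.

The step from B3LYP-D3(BJ)/def2-SVP to ωB97M-V/def2-TZVP changes the reaction energy of the hydroxymethyl member by +1.0 kcal/mol and that of the 4-bromophenyl member by -0.9 kcal/mol; the difference between the two changes by 1.9 kcal/mol, from +2.5 kcal/mol to +0.6 kcal/mol.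

For this class the count runs over 1,459 pairs, which draw on 1,490 reactions: a pair's difference changes by a median of 0.7 kcal/mol, against 1.1 kcal/mol for a reaction energy alone, both as sizes; in eight pairs out of ten the change is 1.5 kcal/mol or less; a lower member can be named at B3LYP-D3(BJ)/def2-SVP in 1,071 pairs: at ωB97M-V/def2-TZVP the same member is lower in 929, the other in 1, and the call is too close in 141; this pair was itself counted.

On a further pair from this class, take the difference as it stands at B3LYP-D3(BJ)/def2-SVP and use that value at ωB97M-V/def2-TZVP: eight pairs out of ten stay within 1.5 kcal/mol; in 929 of the 1,071 ranked pairs the lower member stays the same; single reaction energies are shifted more, but less than twice as much: 1.1 kcal/mol against 0.7 kcal/mol in the median; agreement between the two settings is counted; the accuracy of either level is a separate matter.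

Held against that rule, this pair's difference changes by 1.9 kcal/mol, outside the rule's 1.5 kcal/mol; the hydroxymethyl member lies lower at B3LYP-D3(BJ)/def2-SVP, while at ωB97M-V/def2-TZVP no lower member can be named.

How often such an estimate holds was counted on some computed cases of the class; for further cases it may hold less often.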